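Look at what the forecaster had in front of it: the structures, the bonds that change, the level, the medium and the question asked. What did it lack? Every number of the calculation. You stand in the same place for the next minute. Here is the reaction as drawn: `COC(=O)[C:4]1=[CH:1][C@H:9]2[C@@H]([N+](=O)[O-])C[C@@H:5]1[O:8][C:7]2=O>>COC(=O)[C:4]1=[CH:5]C[C@H]([N+](=O)[O-])[CH:9]=[CH:1]1.O=[C:7]=[O:8]`.

As drawn, from left to right, this step is a retro-Diels-Alder loss of carbon dioxide from the bicyclic adduct of a 2-pyrone and an alkene.

Read the left side with me. A six-membered carbon ring runs through C4, C1 and C9, then the carbon bearing the nitro group, then a methylene, then C5. C4 and C1 are joined by a double bond, and the ester group sits on C4. Across the ring, C7 and O8 form a bridge from C9 to C5, and C7 also carries a carbonyl oxygen. What has to happen? C9-C7 breaks and C5-O8 breaks. C9-C1 and C4-C5 rise to double bonds, C1-C4 drops to a single bond, and O8-C7 rises to a double bond in the departing bridge.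

Now think as the forecaster did. What should the saddle point look like? The forecaster reasoned that a flat conjugated diene plus so stable a small molecule would make the step strongly favourable, so the transition state should not lie late. It reasoned that both bonds would be stretched yet partly intact at that point, which would place the transition state in the middle, central.

And the two lengths? The forecaster mistakenly expected the ester group on C4 to spread the partial positive character at C5, which an electron acceptor on the middle carbon of an allyl unit cannot do, and so concluded that C5-O8 should stretch the more. The forecaster reasoned that the nitro group beside C9 would make that cleavage lag. It guessed a length for each bond, with C5-O8 the longer and C9-C7 the shorter.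

And the cost? The forecaster argued that two strong sigma bonds would have to loosen at once, and that the conjugation gained should lower the price. It guessed one figure for the barrier.

Now turn to the calculation. The saddle point on the path has a single imaginary frequency of 535i cm-1. Take the carbon-carbon bond: the optimised structures have C9-C7 at 1.54 Å at the reactant end of the path and then C9-C7 at 1.84 Å at the transition state. The forecast of 2.15 Å for C9-C7 came out 0.31 Å too long. For the carbon-oxygen bond, the same structures have C5-O8 at 1.45 Å at the reactant end of the path and then C5-O8 at 2.13 Å at the transition state. The forecast of 2.30 Å for C5-O8 came out 0.17 Å too long.

Lengths give you one view of the saddle point, and a second view needs a definition. For that next question, by bond order is meant the Wiberg bond order in the IAO basis, by charge the IAO charge, at B3LYP-D3(BJ)/def2-SVP. The computed structure has C9-C7 with a bond order of 0.54 at the transition state and C5-O8 with a bond order of 0.29. What about the bonds around them? The same structure has C9-C1 with a bond order of 1.29, C4-C5 with a bond order of 1.36 and O8-C7 with a bond order of 1.52. The bond drawn double on the left appears as C1-C4 with a bond order of 1.40.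

Now put the two breaking bonds on a scale. C9-C7 stands at 41% of its change in bond order. C5-O8 stands at 68% of its change in bond order. On average the two breaking bonds stand at 55% of their change in bond order. The blind forecast that the transition state would be central holds: the transition state is central.

What does the path look like from end to end? The path has a single stage. As for the sequence, along the path C5-O8 changes before C9-C7. And the motion across the saddle point? Of the stretching of the two breaking bonds in the imaginary mode, C9-C7 makes up 65%.

That leaves the energy. How high is the pass? Barriers are counted from the minimum at the reactant end of the path; unless something else is named they are given in electronic energy, in the gas phase, at M06-2X/def2-TZVP//B3LYP-D3(BJ)/def2-SVP. The step as a whole comes with a -8.9 kcal/mol reaction energy in electronic energy between the minima at the two ends of the path at M06-2X/def2-TZVP//B3LYP-D3(BJ)/def2-SVP in the gas phase. What does a surrounding continuum do to the climb? Going from the gas phase to the SMD (solvation model based on density) continuum model of acetonitrile at B3LYP-D3(BJ)/def2-SVP, in electronic energy, moves the barrier, counted from the reactant at its lowest located minimum, by 0.8 kcal/mol, which counts as about the same. Going from the gas phase to the SMD (solvation model based on density) continuum model of toluene at B3LYP-D3(BJ)/def2-SVP, in electronic energy, moves the barrier, counted from the reactant at its lowest located minimum, by 0.4 kcal/mol, which counts as about the same. And the barrier itself? The barrier in electronic energy above the minimum at the reactant end of the path in the gas phase, always with the saddle point and the minima on both sides as optimised at B3LYP-D3(BJ)/def2-SVP, comes to 30.1 kcal/mol at B3LYP-D3(BJ)/def2-SVP, 29.8 kcal/mol at B3LYP/6-31G(d), 38.9 kcal/mol at M06-2X/6-31G(d), 34.5 kcal/mol at ωB97X-D/6-311+G(d,p) and 37.0 kcal/mol at M06-2X/def2-TZVP. The blind forecast of 32.0 kcal/mol for the barrier in electronic energy above the minimum at the reactant end of the path at M06-2X/def2-TZVP//B3LYP-D3(BJ)/def2-SVP in the gas phase came out 5.0 kcal/mol too low.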